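The trimethylsilyl member: `C[Si](C)(C)[C:7]1=[CH:5][CH2:9][O:3][S@@:4](=O)[CH2:2]1>>C[Si](C)(C)[C:7]([CH:5]=[CH2:9])=[CH2:2].O=[S:4]=[O:3]`. The hydrogen member: `O=[S@@:4]1[CH2:2][CH:7]=[CH:5][CH2:9][O:3]1>>O=[S:4]=[O:3].[CH2:2]=[CH:7][CH:5]=[CH2:9]`. The pair shown is made of two reactions of a single class: from left to right as drawn, a retro-hetero-Diels-Alder loss of sulfur dioxide from a sultine to a diene each time.

One change separates the two structures: C7 carries a trimethylsilyl group in the trimethylsilyl member and a hydrogen in the hydrogen member. For both members the left-hand side is one molecule, a six-membered ring of S4, C2, C7, C5, C9 and O3, with an exocyclic oxygen on S4 and a double bond between C7 and C5. The right-hand side is two molecules: sulfur dioxide, made up of S4, O3 and the exocyclic oxygen, and an open-chain diene running C2, C7, C5, C9. Two ring bonds are gone: C2-S4 breaks and C9-O3 breaks. C2-C7 rises to a double bond, C5-C9 rises to a double bond, and O3-S4 rises to a double bond. C7-C5 drops to a single bond. The changed group sits directly on an atom whose bonds change. On the left-hand side that atom is the ring carbon C7, next to C2 and C5. On the right-hand side it is C7 as an inner carbon of the diene, between C2 and C5.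

Reaction energies are ranked with their signs, the more negative being the lower, and not ranked at 1.0 kcal/mol or less apart; neither the kind of energy nor the level changes: each number is an electronic reaction energy at B3LYP-D3(BJ)/def2-SVP; structures are not part of the comparison: reactants and products are the gas-phase ones in both media; for both members the reaction energy is taken between the separate, relaxed molecules of the two sides, right-hand side less left-hand side. The trimethylsilyl member has a reaction energy of 17.5 kcal/mol in the gas phase, the hydrogen member one of 14.4 kcal/mol: the hydrogen member is lower in reaction energy by 3.1 kcal/mol. The trimethylsilyl member's reaction energy in a conductor-like polarizable continuum model of acetonitrile amounts to 18.7 kcal/mol, the hydrogen member's to 15.5 kcal/mol; the difference comes to 3.2 kcal/mol, and the lower value belongs to the hydrogen member. The difference, the hydrogen member's reaction energy less the trimethylsilyl member's, is what a formal exchange would cost or give: the hydrogen member's reaction forwards together with the trimethylsilyl member's backwards. Between the gas phase and the conductor-like model of acetonitrile the shifts in reaction energy are +1.2 kcal/mol for the trimethylsilyl member, +1.1 kcal/mol for the hydrogen member: the difference goes from -3.1 kcal/mol to -3.2 kcal/mol, a change of 0.1 kcal/mol. The count for this class covers 240 pairs built from 221 reactions: 0.3 kcal/mol is the median size of a difference's change, 0.6 kcal/mol that of a reaction energy's shift; in eight pairs out of ten the change is 0.7 kcal/mol or less; ranking is possible in the gas phase for 132 pairs: in the conductor-like model of acetonitrile the ranking comes out the same in 120, opposite in none, too close to call in 12; this pair was itself counted. On a further pair from this class, take the difference as it stands in the gas phase and use that value in the conductor-like model of acetonitrile: eight pairs out of ten stay within 0.7 kcal/mol; of the 132 ranked pairs the ranking survives in 120; for a single reaction energy the median shift is 0.6 kcal/mol, two times the difference's 0.3 kcal/mol or more; the counts compare one setting with the other and give no verdict on the continuum model. In this pair the difference changes by 0.1 kcal/mol, within the rule's 0.7 kcal/mol; the ranking is the same both times: the hydrogen member lies lower in the gas phase and in the conductor-like model of acetonitrile.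

How often such an estimate holds was counted on some computed cases of the class; for further cases it may hold less often.

The def2-SVP basis is too small for the bonds of oxidised sulfur. B3LYP-D3(BJ)/def2-SVP puts the gas-phase reaction energies too high: on the same geometries ωB97M-V/def2-TZVP gives +11.5 kcal/mol for the trimethylsilyl member and +8.8 kcal/mol for the hydrogen member.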